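Which bonds have to be made and broken in `O=[C:1]([N:7]=[N+:9]=[N-:6])[CH:2]1CCC1>>[N:6]#[N:9].O=[C:1]=[N:7][CH:2]1CCC1`?

As drawn, from left to right, this step is a Curtius rearrangement. The new bond is C2-N7, and C2-C1 and N7-N9 are lost. The left side is one molecule, the acyl azide `O=[C:1]([N:7]=[N+:9]=[N-:6])[CH:2]1CCC1`. Its C1 bears a doubly bonded oxygen, N7 and C2, and its azide chain runs from N7 through N9, with a formal plus charge, to N6, with a formal minus charge. C2 is a ring carbon carrying one hydrogen. The ring of this molecule has four carbon atoms. The right side is two molecules. One is dinitrogen, `[N:6]#[N:9]`, with N6 and N9 joined by a triple bond, both neutral as drawn. The other is the isocyanate `O=[C:1]=[N:7][CH:2]1CCC1`, in which C1 holds only the oxygen and N7, and N7 holds C1 and C2. C1-N7 rises to a double bond.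

Each reaction energy is taken between the separate, relaxed molecules of the two sides; the geometries come from B3LYP-D3(BJ)/def2-SVP and stay the same at both levels; the energies are electronic, in the gas phase. For this step the calculation gives a reaction energy of -44.9 kcal/mol at B3LYP-D3(BJ)/def2-SVP and of -49.6 kcal/mol at B3LYP-D3(BJ)/def2-TZVP, a shift of -4.7 kcal/mol. In this class, with 224 steps counted, the shift has a median of -4.8 kcal/mol, eight of ten from -5.4 kcal/mol to -4.5 kcal/mol; among those counted, this step lies inside that span. For a further step in this class, take 4.8 kcal/mol off its reaction energy at B3LYP-D3(BJ)/def2-SVP to estimate the one at B3LYP-D3(BJ)/def2-TZVP, usually to within 0.6 kcal/mol, that span's farthest reach from its median; the margin tells how well the one level can stand in for the other in this class, not how accurate either is. This step by the rule: -44.9 kcal/mol less 4.8 kcal/mol comes to -49.7 kcal/mol, against -49.6 kcal/mol at B3LYP-D3(BJ)/def2-TZVP; the difference, 0.1 kcal/mol, is inside the margin.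

How often such an estimate holds was counted on some computed cases of the class; for further cases it may hold less often.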